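What sits on and next to the reacting atoms in `C[C:5](=[O:9])[CH:3]=[C:10]=[O:2].C=C[CH:8]=[O:4]>>C=C[C@@H:8]1[O:9][C:5](C)=[CH:3][C:10](=[O:2])[O:4]1`? The left partner, `C[C:5](=[O:9])[CH:3]=[C:10]=[O:2]`, is a ketene: C10 is double-bonded to O2 and also to C3, and C3 carries one hydrogen and an acetyl group. In that acetyl group, C5 carries a methyl group and is double-bonded to O9. The right partner, `C=C[CH:8]=[O:4]`, is an aldehyde: C8 carries one hydrogen and a vinyl group and is double-bonded to O4.

The step drawn here, read from left to right, is a [4+2] cycloaddition of an alpha-oxoketene with a carbonyl compound to a 1,3-dioxin-4-one.

Which new bonds does the product hold? Two bonds form, both between the partners. O9, the acetyl oxygen, closes onto C8, the aldehyde carbon, and O9-C8 is a new bond. O4, the aldehyde oxygen, closes onto C10, the ketene carbon that also holds O2, and C10-O4 is a new bond. As drawn, nothing breaks.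

What becomes of the double bonds of the two partners? O9-C5 drops to a single bond. C3-C10 drops to a single bond. C8-O4 drops to a single bond. Between the former acetyl carbon and its neighbour, C5-C3 rises to a double bond. C10-O2 is drawn as a double bond on both sides of the arrow.

What does the product look like? It contains a ring of six members. Going round it, the atoms are C8, O9, C5, C3, C10 and O4. C5 keeps its methyl group, and C3 keeps its hydrogen. C10 keeps O2 as a carbonyl oxygen outside the ring and is now bonded to the ring oxygen O4. C8 stands between the two ring oxygens, O9 and O4, and keeps its hydrogen and its vinyl group, whose carbon-carbon double bond is drawn on both sides of the arrow. C8 now holds four different neighbours and is drawn as a stereocentre of one configuration.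

How far a bond has come means the share that it has made of its change in Wiberg bond order between the path's two ends; energies are electronic, at B3LYP-D3(BJ)/def2-SVP, in the gas phase, counted from the complex of the two partners. The step has a barrier of 6.3 kcal/mol and a reaction energy of -20.7 kcal/mol. At the saddle point O9-C8 measures 2.23 Å (bond order 0.15) and C10-O4 measures 1.97 Å (bond order 0.28).

There the two forming bonds have come 22% of their way on the mean; in its class, 136 steps computed alike, the median is 24% and eight of ten lie between 19% and 32%: this step lies inside that span. Of these steps the half with a reaction energy of -22.6 kcal/mol or under has its saddle points at a median of 22%, the other half at 27%: in this class the bonds have come less far at the saddle points of the more downhill steps; this step is of the less downhill half. Three classes computed alike, in the order of their median reaction energies, each with that median and with the median of how far the bonds have come at its saddle points: a 1,5-electrocyclisation of a C-vinyl azomethine ylide, 95 steps: -40.9 kcal/mol, 31%; this step's class, 136 steps: -22.6 kcal/mol, 24%; a 1,3-shift of a silyl group from nitrogen to oxygen, 90 steps: +4.7 kcal/mol, 50%. Eight of ten or more of the steps of this step's class keep within 8 points of its median; allow for as much on a next step of the class; less far the more downhill that next step is.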